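`c1ccc([C:8]([O:4][CH2:6][CH:7]=[CH2:1])=[CH2:2])cc1`

The phenyl group sits on C8, which also carries O4 and, by a double bond, the methylene end C2. O4 links on to C6, a methylene next to C7, and C7 bears one hydrogen and a double bond to the methylene end C1. As drawn: `c1ccc([C:8]([O:4][CH2:6][CH:7]=[CH2:1])=[CH2:2])cc1>>c1ccc([C:8](=[O:4])[CH2:2][CH2:1][CH:7]=[CH2:6])cc1`.

The step drawn here, read from left to right, is a Claisen-type [3,3]-sigmatropic rearrangement of an allyl vinyl or allyl aryl ether, sulfide or amine.

The reactant here is the vinyl ether case: O4 bridges a vinyl part, C8 and C2, and an allyl part, C6, C7 and C1. C1 and C2 are the two open ends, unbonded in the reactant. The new bond C2-C1 forms between them, and O4-C6 breaks. C8-O4 rises to a double bond, C6-C7 rises to a double bond, C2-C8 drops to a single bond, and C7-C1 drops to a single bond. At the saddle point the reacting atoms C8, O4, C6, C7, C1 and C2 form a ring of six atoms, a chair. The product is a ketone at C8; C2 and C1 are now linked methylenes, and C6 is a methylene end, double-bonded to C7.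

The two barriers told here count from the reactant at its lowest located minimum; in this class one molecule passes through the saddle point; all at B3LYP-D3(BJ)/def2-SVP in the gas phase, the geometries and harmonic frequencies too. A barrier with zero-point energy is the electronic barrier plus the change in the energy that vibrations retain at absolute zero. This step's barrier goes from 24.8 kcal/mol in electronic energy to 23.9 kcal/mol with zero-point energy: by -0.9 kcal/mol. -1.4 kcal/mol is the median correction over 2,211 of the class's steps, and -1.8 kcal/mol to -0.9 kcal/mol holds four in five of them; the step told here lies at the upper end of that range. With 1.4 kcal/mol taken off, the electronic barrier met the barrier with zero-point energy within 0.5 kcal/mol in at least four of five counted steps; the same serves for a further step of the class. On this step the rule predicts 23.4 kcal/mol, the calculation finds 23.9 kcal/mol, 0.5 kcal/mol away, inside the margin.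

How often such an estimate holds was counted on some computed cases of the class; for further cases it may hold less often.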